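I start with what is drawn. The reactant is `N[c:7]1[cH:2][n:3][o:5][cH:8]1`, a ring of five atoms. C7 bears an amino group. C7 is joined to C2 on one side and to C8 on the other. C2 and C8 each bear one hydrogen. C2 is joined to N3, N3 to O5, and O5 closes the ring at C8.

The products are `N[C:7]#[CH:8]` and `[N+:3]([O-:5])#[CH:2]`. So two ring bonds go. C7-C2 breaks. C8-O5 breaks. The amino group stays on C7 and leaves with the two-carbon fragment. C2, N3 and O5 leave as the other fragment, drawn with a positive nitrogen and a negative oxygen. The five reacting atoms are the ring itself.

What would one expect from these drawings alone? The forecaster reasoned that a delocalized ring gives way to two energy-rich fragments, so the climb should be steep. It reasoned that the transition state should therefore look like the separating fragments and should sit late. The forecaster mistook C8-O5 for the weakest ring bond, which in an isoxazole is the N-O bond, here N3-O5. It reasoned that the lone pair of the amino group could push density through C7 toward C8 as O5 departs. The forecaster held that C7-C2 would have no such help and would break afterwards. It still expected a single transition state and no intermediate, so one stage.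

Now I walk the path. I need conventions before any number. For the energies, energies are given in electronic energy at B3LYP-D3(BJ)/def2-SVP in the gas phase, unless something else is named, and a barrier is counted from the minimum at the reactant end of the path. For the bonds, charges are IAO charges and bond orders are Wiberg bond orders in the IAO basis.

I look at the middle of the stretch. What do the two breaking bonds look like there, and what has been paid? The calculation gives that at 52% of the stretch of the path in which the bonds change the electronic energy at B3LYP-D3(BJ)/def2-SVP in the gas phase is 78.6 kcal/mol above the minimum at the reactant end of the path, with C7-C2 at 1.84 Å (bond order 0.72), C8-O5 at 2.17 Å (0.52).

Where does each bond cross its midpoint? By the calculation, C8-O5 reaches half of its change at 49% of the stretch of the path in which the bonds change, and C7-C2 reaches half of its change at 59% of that stretch. On the sequence: the blind forecast that C8-O5 would change before C7-C2 along the path has the numbers leaning for it: they put C8-O5 ahead, though not by enough on every measure for a firm call.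

Next question: where is the top? In the calculation, the transition state comes at 78% of the stretch of the path in which the bonds change. I check the two bonds at that place, and at the transition state, C8-O5 and C7-C2 are about equally far along. On the position of the top: the blind forecast that the transition state would be late holds: judged by how far the bond changes have come, the transition state is late.

How high is it? The calculation gives a 94.0 kcal/mol barrier in electronic energy above the minimum at the reactant end of the path at B3LYP-D3(BJ)/def2-SVP in the gas phase. On the same geometries a second level gives a 100.6 kcal/mol barrier in electronic energy above the minimum at the reactant end of the path at ωB97M-V/def2-TZVP//B3LYP-D3(BJ)/def2-SVP in the gas phase. On the height: the blind forecast of 70.0 kcal/mol for the barrier in electronic energy above the minimum at the reactant end of the path at B3LYP-D3(BJ)/def2-SVP in the gas phase came out 24.0 kcal/mol too low.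

I go on to the product end of the stretch. What is left of the two ring bonds there, and where does the energy stand? The calculation gives that at 98% of the stretch of the path in which the bonds change the electronic energy at B3LYP-D3(BJ)/def2-SVP in the gas phase is 88.6 kcal/mol above the minimum at the reactant end of the path, with C7-C2 at 2.53 Å (bond order 0.07), C8-O5 at 2.55 Å (0.06).

One question remains: does anything interrupt the path between the ends? On the shape of the path: the blind forecast that the path would run in one stage holds: along the path the bonds change in one stage.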